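Two molecules meet in `N#C[C:7]#[N+:2][O-:8].O=C/[CH:6]=[CH:3]/c1ccco1>>N#C[C:7]1=[N:2][O:8][C@H:3](c2ccco2)[C@H:6]1C=O`. In `N#C[C:7]#[N+:2][O-:8]` the carbon C7 carries a cyano group and is drawn with a triple bond to N2, which bears a formal positive charge; O8, at the end of this three-atom unit, bears the formal negative charge. In `O=C/[CH:6]=[CH:3]/c1ccco1` the double bond C6-C3 has an aldehyde group on C6 and a furyl ring on C3, on opposite sides of the double bond as drawn.

Which bonds have to change? The product `N#C[C:7]1=[N:2][O:8][C@H:3](c2ccco2)[C@H:6]1C=O` answers from its drawing. C7-C6 forms and O8-C3 forms. C7-N2 drops to a double bond and C6-C3 drops to a single bond. The new ring of the product counts five members, with the cyano group still on C7, the aldehyde on C6 and the furyl ring on C3. The carbon end of the three-atom unit thus joins the carbon next to the aldehyde, and the oxygen end joins the carbon next to the furyl ring.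

What does the saddle point look like? In the optimised structure the reacting atoms form a ring of five atoms, and the aldehyde's carbonyl group lies s-cis to the reacting double bond C6-C3. This structure, and the minima on both sides of it, were optimised at B3LYP-D3(BJ)/def2-SVP in the gas phase. Every other level named below is a single point on those geometries.

How high is the barrier, and what does the ring closure give back? A convention comes before the numbers: what follows is electronic energy at B3LYP-D3(BJ)/def2-SVP in the gas phase wherever nothing else is named, with each barrier counted from the separated molecules. For the climb, the geometry's own level yields a 9.1 kcal/mol barrier in electronic energy above the separated molecules at B3LYP-D3(BJ)/def2-SVP in the gas phase. Across the whole step the calculation finds a reaction energy in electronic energy between the separate, relaxed molecules of the two sides at B3LYP-D3(BJ)/def2-SVP in the gas phase that comes to -30.5 kcal/mol.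

What does the level of closest name make of the same climb? It returns a 14.3 kcal/mol barrier in electronic energy above the separated molecules at B3LYP/6-31G(d)//B3LYP-D3(BJ)/def2-SVP in the gas phase. As for the shift, set against B3LYP-D3(BJ)/def2-SVP, B3LYP/6-31G(d)//B3LYP-D3(BJ)/def2-SVP raises the barrier, counted from the separated molecules, by 5.2 kcal/mol, both in electronic energy in the gas phase. The step as a whole has here a reaction energy in electronic energy between the separate, relaxed molecules of the two sides at B3LYP/6-31G(d)//B3LYP-D3(BJ)/def2-SVP in the gas phase that comes to -28.0 kcal/mol.

What comes next, with the triple-zeta basis set? The single points yield a 16.8 kcal/mol barrier in electronic energy above the separated molecules at M06-2X/def2-TZVP//B3LYP-D3(BJ)/def2-SVP in the gas phase. Set against B3LYP-D3(BJ)/def2-SVP, M06-2X/def2-TZVP//B3LYP-D3(BJ)/def2-SVP raises the barrier, counted from the separated molecules, by 7.7 kcal/mol, both in electronic energy in the gas phase. Between the two sides there is a reaction energy in electronic energy between the separate, relaxed molecules of the two sides at M06-2X/def2-TZVP//B3LYP-D3(BJ)/def2-SVP in the gas phase that comes to -37.4 kcal/mol.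

And the remaining level, in that same basis set? For the two sides of the step it has a reaction energy in electronic energy between the separate, relaxed molecules of the two sides at ωB97M-V/def2-TZVP//B3LYP-D3(BJ)/def2-SVP in the gas phase that comes to -43.1 kcal/mol. The saddle point stands at a 13.3 kcal/mol barrier in electronic energy above the separated molecules at ωB97M-V/def2-TZVP//B3LYP-D3(BJ)/def2-SVP in the gas phase. Set against B3LYP-D3(BJ)/def2-SVP, ωB97M-V/def2-TZVP//B3LYP-D3(BJ)/def2-SVP raises the barrier, counted from the separated molecules, by 4.2 kcal/mol, both in electronic energy in the gas phase.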